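On the two alkene carbons of the reactant sit an aryl ring and a methyl group, as the reaction drawn here displays: `COc1ccccc1[C:6]1=[C:1](C)[CH2:3][S:7](=O)(=O)[CH2:2]1>>COc1ccccc1[C:6]([C:1](C)=[CH2:3])=[CH2:2].O=[S:7]=O`. The step drawn here, read from left to right, is a cheletropic loss of sulfur dioxide from a 3-sulfolene to a diene. The reactant is a ring of five atoms, running C6, C1, C3, S7, C2 and closing through the bond from C2 to C6. C6 carries the aryl ring, a benzene ring with a methoxy group on the carbon ortho to the point of attachment. C1 carries the methyl group, and C6 and C1 are the two ends of the ring double bond. C3 and C2 are methylene carbons with two hydrogens each. C3 is bonded to C1 and to S7, while C2 is bonded to C6 and to S7. The two alkene substituents differ, so the two methylene carbons are distinct atoms: C3 stands next to the methyl-bearing carbon and C2 next to the aryl-bearing carbon. S7 bears two oxo oxygens, and neither sulfur-oxygen bond is among those that change. C3-S7 and C2-S7 are the two bonds that break, and S7 leaves the ring with its two oxygens as sulfur dioxide, the second product. C3-C1 rises to a double bond, C6-C2 rises to a double bond, and C1-C6 drops to a single bond. The new diene is an open chain with methylene ends at C3 and C2. The methoxy group and the aryl ring carry no bond that changes. Geometries from B3LYP-D3(BJ)/def2-SVP; on them electronic energies in the gas phase, barriers from the reactant at its lowest located minimum. This step's barrier reads 22.0 kcal/mol at B3LYP/def2-SVP and 20.8 kcal/mol at B3LYP-D3(BJ)/def2-SVP, a move by -1.2 kcal/mol. Over 477 steps of the class, computed alike, that change has a median of 0.0 kcal/mol; its middle eight tenths run from -1.0 kcal/mol to +1.1 kcal/mol: this step lies under the lower end of that span. The class's median move, 0.0 kcal/mol, is small: what counts on a next step of this class computed alike is the allowance: the barrier at B3LYP/def2-SVP with the median added came within 1.1 kcal/mol of the barrier at B3LYP-D3(BJ)/def2-SVP in eight of ten or more of these steps. On this step itself 22.0 kcal/mol with the median added gives 22.0 kcal/mol, 1.2 kcal/mol from the 20.8 kcal/mol at B3LYP-D3(BJ)/def2-SVP: outside that allowance. On the same geometries the more reliable ωB97M-V/def2-TZVP gives this step a barrier of 35.9 kcal/mol.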